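Which bonds have to be made and broken in `C[C:4](C)(C)[NH:6][C:7](N)=[O:9]>>[H]/[N:6]=[C:7](\N)[O:9][C:4](C)(C)C`? A carbon-oxygen bond forms, a carbon-nitrogen bond breaks, a carbon-nitrogen single bond becomes a double bond and a carbon-oxygen double bond becomes a single bond: this step and the other members of its class, steps that start from one molecule, taken from two public data sets and computed anew, share this pattern of bonds. For the class it counts which bonds change and which of them share an atom, nothing else in the molecule; no member has more than 10 non-hydrogen atoms.

What stands at these atoms in the reactant? The molecule is tert-butylurea. C4 is the central carbon of the tert-butyl group, with three methyl groups and N6 as its four neighbours. N6 bears that group, one hydrogen and C7. C7 is the carbonyl carbon, joined to N6, to an unlabelled amino group and, by a double bond, to O9, which has no other neighbour.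

Which atoms change partners? C4-O9 forms, joining the tert-butyl carbon to the carbonyl oxygen, and C4-N6 breaks, which takes the tert-butyl group off nitrogen. N6-C7 rises to a double bond, and C7-O9 drops to a single bond. At the saddle point C4, N6, C7 and O9 form a ring of four atoms.

What is new in the product? It is an isourea: O9 now links C4 to C7, and N6 is an imine nitrogen bearing its hydrogen.

Electronic energies in the gas phase, barriers from the minimum at the reactant end of the path; both levels on geometries from B3LYP-D3(BJ)/def2-SVP. This step's barrier is 72.8 kcal/mol at B3LYP-D3(BJ)/def2-SVP and 73.8 kcal/mol at ωB97M-V/def2-TZVP: it moves by +1.0 kcal/mol. The 122 steps of its class computed alike show -1.3 kcal/mol in the median for that change, eight of ten between -2.6 kcal/mol and +2.0 kcal/mol: this step lies inside that span. The class's median move, -1.3 kcal/mol, is smaller than the allowance, so it is the allowance that counts; for a next step computed alike expect the barrier at ωB97M-V/def2-TZVP within 3.3 kcal/mol of its barrier at B3LYP-D3(BJ)/def2-SVP plus the class's median: of the steps counted, eight of ten or more bear that out. This step's own barriers, 72.8 kcal/mol at B3LYP-D3(BJ)/def2-SVP and 73.8 kcal/mol at ωB97M-V/def2-TZVP, differ by 1.0 kcal/mol; with the median added the sum reads 71.5 kcal/mol and misses by 2.3 kcal/mol: within the allowance; here the barrier at B3LYP-D3(BJ)/def2-SVP taken as it is lies nearer than the sum. This step is itself among the 122 steps counted.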